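In `C=C/[CH:1]=[N+:4](/C)[O-:8]`, C1 carries a vinyl group and a hydrogen and is double-bonded to N4. N4 bears a methyl group and O8, with a formal positive charge on N4 and a formal negative charge on O8. In `CS(=O)(=O)[C:7](C)=[CH2:2]`, C7 carries a methyl group and a methylsulfonyl group and is double-bonded to the methylene end C2, which bears only hydrogens besides C7. The step is drawn as `C=C/[CH:1]=[N+:4](/C)[O-:8].CS(=O)(=O)[C:7](C)=[CH2:2]>>C=C[C@@H:1]1[N:4](C)[O:8][CH2:2][C@:7]1(C)S(C)(=O)=O`. The step drawn here, read from left to right, is a 1,3-dipolar cycloaddition of a nitrone to an alkene.

Reading the two sides of the drawing against each other, C1-C7 forms and O8-C2 forms. C1-N4 drops to a single bond, and C7-C2 drops to a single bond. The product holds a ring of five atoms, running through C1, N4, O8, C2 and C7. Both formal charges are gone from the drawing of the product, where N4 is a neutral ring nitrogen that keeps its methyl group. C1 keeps the vinyl group and its hydrogen, and C7 becomes a quaternary carbon that holds the methyl group and the methylsulfonyl group. The product is drawn with a defined configuration at C1 and at C7. The transition state treated here is exo, with the methylsulfonyl group on C7 as the reference group.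

For the path, here the level is B3LYP-D3(BJ)/def2-SVP in the gas phase, energies are told in electronic energy and a barrier is measured from the complex of the two partners, save where something else is named. Charges are IAO charges and bond orders are Wiberg bond orders in the IAO basis.

What separates C1 from C7, and O8 from C2, near the start of the stretch in which the bonds change? The point at 2% of the stretch of the path in which the bonds change has an electronic energy at B3LYP-D3(BJ)/def2-SVP in the gas phase of 8.3 kcal/mol above the complex of the two partners, with 2.94 Å for C1-C7 (bond order 0.03), 2.46 Å for O8-C2 (0.08).

Where does the transition state lie? The transition state is reached at 58% of the stretch of the path in which the bonds change.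

How high does it stand? The climb comes out as a 22.8 kcal/mol barrier in electronic energy above the complex of the two partners at B3LYP-D3(BJ)/def2-SVP in the gas phase, with a 23.3 kcal/mol barrier in electronic energy above the complex of the two partners at ωB97M-V/def2-TZVP//B3LYP-D3(BJ)/def2-SVP in the gas phase beside it.

How far have the two forming bonds come at that saddle point? Early or late is judged here by the bond orders: on average the two forming bonds have come 46% of their way at the transition state (early under 40%, late over 60%), which makes it central; the place on the way, in per cent of the stretch, is a second measure. The path runs in one stage.

How far apart are C1 and C7, and O8 and C2, past the transition state? The point at 75% of the stretch of the path in which the bonds change has an electronic energy at B3LYP-D3(BJ)/def2-SVP in the gas phase of 17.9 kcal/mol above the complex of the two partners, with 2.09 Å for C1-C7 (bond order 0.57), 1.64 Å for O8-C2 (0.77). The point at 75% of that stretch is not the path's end: its energy stands 22.2 kcal/mol above the minimum at the product end of the path. The step carries a reaction energy of -4.3 kcal/mol in electronic energy between the minima at the two ends of the path at B3LYP-D3(BJ)/def2-SVP in the gas phase. B3LYP-D3(BJ)/def2-SVP puts this step's reaction energy too high: on the same geometries ωB97M-V/def2-TZVP gives -13.4 kcal/mol.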